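`CO[C:6]1=[CH:8][C:4](=O)[C@H:1]1C(F)F>>CO/[C:6]([CH:8]=[C:4]=O)=[CH:1]/C(F)F`

`CO[C:6]1=[CH:8][C:4](=O)[C@@H:1]1CC#N>>CO/[C:6]([CH:8]=[C:4]=O)=[CH:1]/CC#N`

One class holds both reactions shown: taken from left to right as drawn, either one is an electrocyclic ring opening of a cyclobutenone to a vinylketene.

The single change between the two reactions is the group on C1: a difluoromethyl group in the difluoromethyl member, a cyanomethyl group in the cyanomethyl member. On the left-hand side of each member stands a four-membered carbon ring bearing a ketone carbonyl and a methoxy group. Its ring atoms run C1, C4, C8, C6: C4 carries the carbonyl oxygen, C6 carries the methoxy group, and C6 and C8 share the ring's double bond. On the right-hand side of each member stands an open chain. The C4-C1 bond breaks, which opens the ring. The C8-C6 bond drops to a single bond. The C4-C8 bond rises to a double bond, giving C4 double bonds to both C8 and its oxygen: this is the ketene end of the chain. The C6-C1 bond rises to a double bond. The changed group sits directly on C1, an atom whose bonds change, on each side: on the left on a ring carbon bonded to C4 and C6, on the right at one end of the C6-C1 double bond. The two fluorine atoms stand on the carbon attached to C1, and in the cyanomethyl member the cyano group stands on that carbon.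

One definition serves both members: right-hand side less left-hand side, taken between the reactant and the product, each at its lowest located minimum; structures are not part of the comparison: reactants and products are those optimised at B3LYP-D3(BJ)/def2-SVP for both levels; the reaction energies compared are electronic ones, for the gas phase; a difference of 1.0 kcal/mol or less is too close to call; above that, the lower reaction energy is the more negative or less positive one.

At M06-2X/def2-TZVP the reaction energy of the difluoromethyl member is 1.0 kcal/mol and that of the cyanomethyl member 2.0 kcal/mol: too close to call, the difference being 1.0 kcal/mol.

The reaction energies at ωB97M-V/def2-TZVP are 3.2 kcal/mol (the difluoromethyl member) and 4.4 kcal/mol (the cyanomethyl member), so that the difluoromethyl member lies 1.2 kcal/mol lower.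

Subtracting the difluoromethyl member's reaction energy from the cyanomethyl member's gives the energy of a formal exchange: the cyanomethyl member's reaction forwards, the difluoromethyl member's backwards.

As the level changes, the difluoromethyl member's reaction energy shifts by +2.2 kcal/mol, the cyanomethyl member's by +2.4 kcal/mol; the difference between the two changes by 0.2 kcal/mol, from +1.0 kcal/mol to +1.2 kcal/mol.

Within the class (350 counted pairs from 307 reactions), a reaction energy shifts by 2.4 kcal/mol in the median, a difference by 0.3 kcal/mol (sizes only); eight in ten differences change by 0.6 kcal/mol at most; of 247 pairs with a lower member at M06-2X/def2-TZVP, that member is still the lower at ωB97M-V/def2-TZVP in 229, the other one in none, and the call is too close in 18; the pairs counted for the class include this pair.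

Looking ahead to the next pair of this class, the difference at M06-2X/def2-TZVP serves as the estimate at ωB97M-V/def2-TZVP, to within 0.6 kcal/mol eight times out of ten; in 229 of the 247 ranked pairs the lower member stays the same; for a single reaction energy the median shift is 2.4 kcal/mol: at least twice a difference's 0.3 kcal/mol; what is measured is the change of level, not the error of either level.

Held against that rule, this pair's difference changes by 0.2 kcal/mol, within the rule's 0.6 kcal/mol; and a ranking is possible at ωB97M-V/def2-TZVP (the difluoromethyl member lower) but not at M06-2X/def2-TZVP.

How often such an estimate holds was counted on some computed cases of the class; for further cases it may hold less often.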